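What stands on the atoms that react? The step as drawn is `N#CC[C@H:6]1[CH2:2][O:4][C:9]1=O>>N#CC[CH:6]=[C:9]=O.[CH2:2]=[O:4]`. The left side is a lactone, and its ring holds four atoms. C9 is the carbonyl carbon of that lactone, bonded to the ring oxygen O4 and to the ring carbon C6. C6 bears one hydrogen and a side chain, a methylene that ends in a cyano group, and it is the one stereocentre of the molecule. C2 is a ring methylene, placed between C6 and O4.

Which bonds have to change? The right side holds two molecules, the ketene `N#CC[CH:6]=[C:9]=O` and formaldehyde `[CH2:2]=[O:4]`. C6 and C9 stand in the ketene, while C2 and O4 stand in formaldehyde, so the ring has to open at two opposite edges. C6-C2 breaks, and O4-C9 breaks. The two remaining ring bonds stay between the same atoms: C6-C9 rises to a double bond, and C2-O4 rises to a double bond. Two bonds break here, and no atom gains a bonding partner that it lacked in the ring.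

What becomes of each ring atom? C9 carries two double bonds on the right side, one to C6 and one to its carbonyl oxygen. C6 keeps its hydrogen and its side chain, and its stereocentre is gone. C2 keeps both hydrogens and becomes the methylene end of formaldehyde. O4 starts with single bonds to two carbons and ends as the carbonyl oxygen of formaldehyde.

Which parts of the molecule carry no label? The cyano group, the methylene that links it to C6 and the carbonyl oxygen on C9 all pass into the ketene as drawn. One neutral molecule goes in, and two neutral molecules come out.

How high is the saddle point between these two ends?

Energies are electronic, at B3LYP-D3(BJ)/def2-SVP; the barrier is counted from the minimum at the reactant end of the path; each number in a solvent rests on single points at the gas-phase geometries and is set against the gas phase; 0.5 kcal/mol or less counts as about the same. The calculation finds a barrier of 59.9 kcal/mol in the gas phase.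

In acetonitrile the conductor-like model raises the barrier by 2.2 kcal/mol and SMD raises it by 3.0 kcal/mol. In toluene the conductor-like model raises the barrier by 1.3 kcal/mol and SMD raises it by 1.9 kcal/mol. In the conductor-like model the barrier comes out 0.9 kcal/mol higher in acetonitrile than in toluene.

Charges are IAO charges. The labelled atoms are C6, C2, O4 and C9, the ring atoms of the lactone as drawn: C6-C2 and O4-C9 break, C6-C9 rises to a double bond, and C2-O4 rises to a double bond. At the transition state the labelled atoms bear 0.23 e more charge, signs aside, than at the reactant end of the path. In every 100 steps computed alike whose labelled atoms bear over 0.10 e more charge, signs aside, at the transition state, acetonitrile in the conductor-like model lowers the barrier in 64, raises it in 16 and leaves it about the same in 20: this step belongs to the 16 with the higher barrier; in SMD acetonitrile raises this step's barrier.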